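`C[C:6]#[N+:1][S-:5].COC(=O)[C:7]#[C:9]C(F)(F)F`

Notes on this step, structures first. C6 carries a methyl group and is triple-bonded to N1, and N1 is bonded to the terminal sulfur S5; N1 bears the formal positive charge and S5 the formal negative one. On the other partner, C7 carries the ester group and C9 the trifluoromethyl group, with a triple bond between them. As drawn: `C[C:6]#[N+:1][S-:5].COC(=O)[C:7]#[C:9]C(F)(F)F>>COC(=O)[c:7]1[s:5][n:1][c:6](C)[c:9]1C(F)(F)F`. The step drawn here, read from left to right, is a 1,3-dipolar cycloaddition of a nitrile sulfide to an alkyne. Two bonds form, C6-C9 and S5-C7. The drawn product has a five-membered ring.

Now the forecaster's reasoning, from the structures alone. The forecaster reasoned that the dipole was a high-energy species held together only weakly. It reasoned that the large, soft sulfur would have a high-lying frontier orbital. The forecaster thought the two groups on the alkyne would pull its empty orbital down. It judged that the small gap would give a low barrier, and it expected the cost of bending both linear partners to keep that barrier from vanishing. For the overall energy, the forecaster reasoned that two pi bonds would be traded for two sigma bonds. It expected the new ring and the loss of the weakly bound dipole to add to that, so the step should be strongly downhill.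

For the energies, barriers are counted from the separated molecules; unless something else is named they are given in electronic energy, in the gas phase, at ωB97M-V/def2-TZVP//B3LYP-D3(BJ)/def2-SVP. The calculation gives a 4.2 kcal/mol barrier in electronic energy above the separated molecules at ωB97M-V/def2-TZVP//B3LYP-D3(BJ)/def2-SVP in the gas phase. The blind forecast of 10.0 kcal/mol for the barrier in electronic energy above the separated molecules at ωB97M-V/def2-TZVP//B3LYP-D3(BJ)/def2-SVP in the gas phase came out 5.8 kcal/mol too high.

Now through the kinds of energy. Next comes a 4.9 kcal/mol barrier in electronic energy with zero-point energy above the separated molecules at ωB97M-V/def2-TZVP//B3LYP-D3(BJ)/def2-SVP in the gas phase. The enthalpy of activation is the enthalpy difference between the saddle point and the starting point at a given temperature. The enthalpy count comes to a 4.6 kcal/mol barrier in enthalpy above the separated molecules at ωB97M-V/def2-TZVP//B3LYP-D3(BJ)/def2-SVP in the gas phase. Free energy gives a 17.9 kcal/mol barrier in free energy (harmonic, 1 atm) above the separated molecules at ωB97M-V/def2-TZVP//B3LYP-D3(BJ)/def2-SVP in the gas phase. Handling the low modes differently gives an 18.0 kcal/mol barrier in free energy (low modes after Grimme, 1 atm) above the separated molecules at ωB97M-V/def2-TZVP//B3LYP-D3(BJ)/def2-SVP in the gas phase. The standard state comes next, with a 16.0 kcal/mol barrier in free energy (harmonic, 1 M) above the separated molecules at ωB97M-V/def2-TZVP//B3LYP-D3(BJ)/def2-SVP in the gas phase. Both changes at once give a 16.1 kcal/mol barrier in free energy (low modes after Grimme, 1 M) above the separated molecules at ωB97M-V/def2-TZVP//B3LYP-D3(BJ)/def2-SVP in the gas phase.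

Where else can the count begin? The computed path has an 11.1 kcal/mol barrier in electronic energy above the complex of the two partners at ωB97M-V/def2-TZVP//B3LYP-D3(BJ)/def2-SVP in the gas phase. In free energy that count comes to a 13.3 kcal/mol barrier in free energy (harmonic, 1 M) above the complex of the two partners at ωB97M-V/def2-TZVP//B3LYP-D3(BJ)/def2-SVP in the gas phase.

How far apart do the two zeros lie? Counted from the complex of the two partners the barrier in electronic energy at B3LYP-D3(BJ)/def2-SVP in the gas phase is 9.6 kcal/mol higher than counted from the separated molecules. Keep basis-set superposition in mind: with a double-zeta basis, partners that sit close use each other's basis functions, so the complex and the saddle point both come out a few kcal/mol too low relative to the separated molecules.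

Where does the step lead? The path has a reaction energy in electronic energy between the minima at the two ends of the path at B3LYP-D3(BJ)/def2-SVP in the gas phase that comes to -77.9 kcal/mol. It also has a reaction energy in electronic energy between the minima at the two ends of the path at ωB97M-V/def2-TZVP//B3LYP-D3(BJ)/def2-SVP in the gas phase that comes to -85.5 kcal/mol. The step shows a reaction energy in electronic energy between the separate, relaxed molecules of the two sides at ωB97M-V/def2-TZVP//B3LYP-D3(BJ)/def2-SVP in the gas phase that comes to -92.5 kcal/mol. The blind forecast of -72.0 kcal/mol for the reaction energy in electronic energy between the separate, relaxed molecules of the two sides at ωB97M-V/def2-TZVP//B3LYP-D3(BJ)/def2-SVP in the gas phase came out 20.5 kcal/mol too high.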